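`[F:8][C:1][F:7].CC(C)(C1CCC1)[C:3]#[CH:4]`

C1-C4 and C1-C3 are the two bonds to make in `[F:8][C:1][F:7].CC(C)(C1CCC1)[C:3]#[CH:4]>>CC(C)(C1CCC1)[C:3]1=[CH:4][C@@:1]1([F:8])[F:7]`, and no bond is drawn as broken.

The step drawn here, read from left to right, is an addition of a singlet carbene to an alkyne (a cyclopropene forms).

What are the two molecules? One is `F[C]F`, a lone carbon with no hydrogen and no formal charge. The other is `[CH:4]#[C:3]C(C)(C)C1CCC1`, whose triple bond runs between C3 and C4 at the end of the chain.

What sits at the reacting atoms? C1 bears F7 and F8. C4 bears one hydrogen. C3 bears a carbon that carries two methyl groups and a cyclobutyl group, whose ring has four carbons.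

Where do the new bonds lead? C1 has two bonds in the carbene and four in the product. C4-C3 drops from a triple to a double bond. In the product, `CC(C)([C:3]1=[CH:4][C:1]1([F:8])[F:7])C1CCC1`, C1, C3 and C4 make a three-membered ring, with C1 the one ring atom outside that double bond.

The geometries are those optimised in the gas phase, and a solvent model enters by single-point energies on them; all barriers rest on electronic energies from B3LYP-D3(BJ)/def2-SVP; barriers are heights above the separated molecules.

This step's barrier is 6.9 kcal/mol in a conductor-like polarizable continuum model of acetonitrile and 4.6 kcal/mol in the SMD (solvation model based on density) continuum model of acetonitrile; the shift with the change of model is -2.3 kcal/mol.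

Across the 95 steps counted in this class, a median shift of -1.9 kcal/mol is found, and a span of -2.2 kcal/mol to -1.3 kcal/mol for eight of ten; this step, itself counted, lies below that span.

Where a further step of this class comes in, the class's rule gives that step's barrier in the SMD model of acetonitrile as the one in the conductor-like model of acetonitrile less 1.9 kcal/mol; the margin on that is 0.6 kcal/mol, the span's greatest distance from the median; the margin takes up the spread of the shift: how near a continuum model comes to a real solvent is another matter.

For the step at hand, 6.9 kcal/mol less 1.9 kcal/mol gives 5.0 kcal/mol; the barrier computed in the SMD model of acetonitrile is 4.6 kcal/mol, and that leaves 0.4 kcal/mol, inside the margin; without the 1.9 kcal/mol of the rule the gap is 2.3 kcal/mol; a step past the span's end nearer the median may still be inside the margin, which goes by the longer side.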